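What happens to the barrier of a ring closure when the one group exchanged stands on the very carbon that receives the new bond? The case is this reaction of the trifluoromethyl member: `CC[C:1](=[O:2])[CH-:9][N+:4]#[C:7]C(F)(F)F>>CC[c:1]1[o:2][c:7](C(F)(F)F)[n:4][cH:9]1`. The drawn product has a ring of five atoms. In the open reactant, C1 is double-bonded to O2, C9 carries a formal negative charge between C1 and N4, and N4 carries a formal positive charge and is triple-bonded to C7. O2 closes onto C7, and C7-O2 is the new bond.

The second member differs in one group: `CC[C:1](=[O:2])[CH-:9][N+:4]#[C:7]C(F)(F)F` has a trifluoromethyl group on C7, and `CC[C:1](=[O:2])[CH-:9][N+:4]#[C:7]C1CC1` has a cyclopropyl group there. The trifluoromethyl group carries three fluorine atoms on one carbon; the cyclopropyl group is a ring of three carbons. Everything else in the chain, the ethyl group on C1 included, is identical. C7 gains a bond in this step, and the varied group sits directly on that reacting atom.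

Three questions are open. Does the exchange shift the barrier, and in which direction? Does the new bond stand at a different stage of its formation in the two transition states? Where does each reaction end?

Energies come in with the barrier, and unless something else is named, an energy here is an electronic energy at ωB97M-V/def2-TZVP on geometries from B3LYP-D3(BJ)/def2-SVP in the gas phase and a barrier is counted from the reactant at its lowest located minimum. Setting the pair side by side, from the cyclopropyl member to the trifluoromethyl member the barrier in electronic energy above the reactant at its lowest located minimum at ωB97M-V/def2-TZVP//B3LYP-D3(BJ)/def2-SVP in the gas phase goes up by 2.7 kcal/mol, from 1.2 kcal/mol to 3.9 kcal/mol.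

Next come the two transition states. The bond to inspect is the one at the changed carbon, C7-O2. For what comes now, bond orders are Wiberg bond orders in the IAO basis, at B3LYP-D3(BJ)/def2-SVP. How far has the closure come in each member? The share of its change in bond order that C7-O2 has made at the transition state of the cyclopropyl member, 10%, and that at the transition state of the trifluoromethyl member, 14%, are about the same. As for the place of each saddle point on its path, the transition state is early in both members.

Both paths then run on to a ring product, `CCc1cnc(C(F)(F)F)o1` in one member and `CCc1cnc(C2CC2)o1` in the other. For the two ends of the step, the reaction energy in electronic energy between the reactant and the product, each at its lowest located minimum at ωB97M-V/def2-TZVP//B3LYP-D3(BJ)/def2-SVP in the gas phase for the cyclopropyl member, -46.7 kcal/mol, is higher than that for the trifluoromethyl member, -49.1 kcal/mol.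

How far does the difference in barrier hang on the method? For the method that supplied the geometries, the barrier in electronic energy above the reactant at its lowest located minimum at B3LYP-D3(BJ)/def2-SVP in the gas phase for the cyclopropyl member, 2.8 kcal/mol, is lower than that for the trifluoromethyl member, 4.2 kcal/mol.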